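In `[H]/[N:7]=[CH:5]/N` the carbon C5 carries one hydrogen and an amino group and is double-bonded to N7, which bears a single hydrogen. In `C=N[NH:1][NH2:3]` a methylene group stands on an imine nitrogen. That nitrogen is bonded to N1, which bears H1, and N1 is bonded to the terminal N3, which bears H3 and one further hydrogen.

The step as drawn is `[H]/[N:7]=[CH:5]/N.C=N[NH:1][NH2:3]>>[H]/[N:3]=[N:1]/N=C.N[CH2:5][NH2:7]`. Its products are `[H]/[N:3]=[N:1]/N=C` and `N[CH2:5][NH2:7]`, and comparing them with the reactants shows what has to change. H1 ends on C5 and H3 ends on N7, so C5-H1 and N7-H3 form while H1-N1 and H3-N3 break. C5-N7 drops to a single bond and N1-N3 rises to a double bond. Only two hydrogens pass from one molecule to the other. The amino group on C5 and the methylene end of the other reactant stay as drawn.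

At the saddle point the reacting atoms form a ring of six atoms: C5, N7, H3, N3, N1 and H1. This saddle point and the minima on both sides were optimised at B3LYP-D3(BJ)/def2-SVP, and every other level discussed here is a single point on those geometries.

How high does the saddle point stand above the separated molecules? What does the reaction energy come to? And how far do these numbers differ from one level to the next?

What follows is electronic energy at B3LYP-D3(BJ)/def2-SVP in the gas phase wherever nothing else is named, with each barrier counted from the separated molecules. On this footing the calculation finds a 32.9 kcal/mol barrier in electronic energy above the separated molecules at B3LYP-D3(BJ)/def2-SVP in the gas phase. The step itself carries a 13.0 kcal/mol reaction energy in electronic energy between the separate, relaxed molecules of the two sides at B3LYP-D3(BJ)/def2-SVP in the gas phase.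

The next level keeps the basis set of the geometry's own level. With B3LYP/def2-SVP the single points yield a 37.9 kcal/mol barrier in electronic energy above the separated molecules at B3LYP/def2-SVP//B3LYP-D3(BJ)/def2-SVP in the gas phase. For the two sides of the step they yield a 12.7 kcal/mol reaction energy in electronic energy between the separate, relaxed molecules of the two sides at B3LYP/def2-SVP//B3LYP-D3(BJ)/def2-SVP in the gas phase. Set against B3LYP-D3(BJ)/def2-SVP, B3LYP/def2-SVP//B3LYP-D3(BJ)/def2-SVP raises the barrier, counted from the separated molecules, by 5.0 kcal/mol, both in electronic energy in the gas phase.

Two further levels bring another functional and another basis set, and these two share that basis set. What do they give for this saddle point? With M06-2X/def2-TZVP the single points yield a 43.4 kcal/mol barrier in electronic energy above the separated molecules at M06-2X/def2-TZVP//B3LYP-D3(BJ)/def2-SVP in the gas phase. The two sides of the step stand at an 11.4 kcal/mol reaction energy in electronic energy between the separate, relaxed molecules of the two sides at M06-2X/def2-TZVP//B3LYP-D3(BJ)/def2-SVP in the gas phase. Set against B3LYP-D3(BJ)/def2-SVP, M06-2X/def2-TZVP//B3LYP-D3(BJ)/def2-SVP raises the barrier, counted from the separated molecules, by 10.5 kcal/mol, both in electronic energy in the gas phase.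

With ωB97M-V/def2-TZVP, the last level, the single points yield a 44.4 kcal/mol barrier in electronic energy above the separated molecules at ωB97M-V/def2-TZVP//B3LYP-D3(BJ)/def2-SVP in the gas phase. The two sides of the step stand at a 10.4 kcal/mol reaction energy in electronic energy between the separate, relaxed molecules of the two sides at ωB97M-V/def2-TZVP//B3LYP-D3(BJ)/def2-SVP in the gas phase. Set against B3LYP-D3(BJ)/def2-SVP, ωB97M-V/def2-TZVP//B3LYP-D3(BJ)/def2-SVP raises the barrier, counted from the separated molecules, by 11.5 kcal/mol, both in electronic energy in the gas phase.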